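Start with what you can read off the drawings. Here are the two dienes, `FC(F)(F)[C:2]([CH:5]=[CH2:4])=[CH2:7]` and `Cl[C:2]([CH:5]=[CH2:4])=[CH2:7]`, and their common partner, the aldehyde `c1cncc(C[CH:3]=[O:9])c1`. What sits on the reacting atoms? The only thing that varies is the group on C2: the trifluoromethyl group in one member, the chloro group in the other. C2 gains no new bond of its own, but it is bonded directly to C7, one end of the diene, and it reaches the other end, C4, through C5. On the partner, the aldehyde carbon C3 carries the methylene link to the pyridine ring.

Now read the whole change as drawn for the trifluoromethyl member: `FC(F)(F)[C:2]([CH:5]=[CH2:4])=[CH2:7].c1cncc(C[CH:3]=[O:9])c1>>FC(F)(F)[C:2]1=[CH:5][CH2:4][C@@H:3](Cc2cccnc2)[O:9][CH2:7]1`. Two bonds form, C4-C3 and C7-O9, and a six-membered ring closes. C5-C2 rises to a double bond. C4-C5 drops to a single bond, C2-C7 drops to a single bond, and C3-O9 drops to a single bond.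

What would you guess from these structures alone? The forecaster reasoned that the diene would supply the electrons and that its push of density onto C4 would govern the barrier. The forecaster argued that the chlorine lone pair would donate into the diene and, mistakenly, that it would build density at C4; such donation builds density at C7 instead. The forecaster reasoned that the trifluoromethyl group would pull density out of the diene and deplete C4. The forecaster concluded that the chloro member would have the lower barrier, and that the gap would be clear without being large.

Now the energies: unless something else is named, an energy here is an electronic energy at ωB97M-V/def2-TZVP on geometries from B3LYP-D3(BJ)/def2-SVP in the gas phase and a barrier is counted from the separated molecules. On the order of the two members: the blind forecast that the chloro member would have the lower barrier does not hold: the barrier in electronic energy above the separated molecules at ωB97M-V/def2-TZVP//B3LYP-D3(BJ)/def2-SVP in the gas phase for the chloro member, 25.0 kcal/mol, is higher than that for the trifluoromethyl member, 21.8 kcal/mol. The blind forecast of 2.5 kcal/mol for the gap by which the chloro member would lie below the other, both barriers taken in electronic energy above the separated molecules at ωB97M-V/def2-TZVP//B3LYP-D3(BJ)/def2-SVP in the gas phase, came out 5.7 kcal/mol too large. And what is the gap itself? The barrier in electronic energy above the separated molecules at ωB97M-V/def2-TZVP//B3LYP-D3(BJ)/def2-SVP in the gas phase of the trifluoromethyl member lies 3.2 kcal/mol below that of the chloro member.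

Next, look inside the two transition states. Which bonds do you ask about? C7-O9 closes on the atom bonded to C2, the atom that carries the group, so you take that bond up, and then C4-C3 at the other end of the diene. Bond orders are Wiberg bond orders in the IAO basis, at B3LYP-D3(BJ)/def2-SVP. Bond by bond, the two members are about the same in the mean share of their change in bond order that the two forming bonds have made, the share of its change in bond order that C4-C3 has made and the share of its change in bond order that C7-O9 has made, all at the transition state.

Where on the path do these structures stand? The transition state is central in both members. How evenly do the two new bonds change? The synchronicity at the transition state of the chloro member, 0.88, is smaller than that at the transition state of the trifluoromethyl member, 0.95.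

And where does the step end? The reaction energy in electronic energy between the separate, relaxed molecules of the two sides at ωB97M-V/def2-TZVP//B3LYP-D3(BJ)/def2-SVP in the gas phase for the trifluoromethyl member, -31.3 kcal/mol, is lower than that for the chloro member, -29.7 kcal/mol.

Finally, the barrier in electronic energy above the separated molecules at B3LYP-D3(BJ)/def2-SVP in the gas phase for the trifluoromethyl member, 15.2 kcal/mol, is lower than that for the chloro member, 17.4 kcal/mol.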